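`N#Cc1ccc(/[CH:7]=[N+:8]2/CCC(=O)[N-:2]2)cc1.[CH2:5]=[O:4]`

Exam question: what does exchanging the 4-cyanophenyl group on C7 for a methyl group do to the addition of formaldehyde?

Both reactions start from the same five-membered ring with its carbonyl group, and both take up the same formaldehyde. The 4-cyanophenyl member runs as `N#Cc1ccc(/[CH:7]=[N+:8]2/CCC(=O)[N-:2]2)cc1.[CH2:5]=[O:4]>>N#Cc1ccc([C@H:7]2[N:8]3CCC(=O)[N:2]3[CH2:5][O:4]2)cc1`, the methyl member as `C/[CH:7]=[N+:8]1/CCC(=O)[N-:2]1.[CH2:5]=[O:4]>>C[C@@H:7]1[N:8]2CCC(=O)[N:2]2[CH2:5][O:4]1`. In each, C7-O4 forms and N2-C5 forms, while C7-N8 drops to a single bond and O4-C5 drops to a single bond. The one change is the group on C7, and C7 is itself an atom that gains a bond. What does this group do to the barrier? Does it touch both new bonds, or C7-O4 alone? Where does the step end?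

For the energies, unless the sentence names something else, read every energy as electronic energy at ωB97M-V/def2-TZVP on geometries from B3LYP-D3(BJ)/def2-SVP in the gas phase and every barrier as measured from the separated molecules. In the calculation, going from the methyl member to the 4-cyanophenyl member raises the barrier in electronic energy above the separated molecules at ωB97M-V/def2-TZVP//B3LYP-D3(BJ)/def2-SVP in the gas phase by 1.9 kcal/mol, from 1.9 kcal/mol to 3.8 kcal/mol.

The group sits on C7, and the bond to ask about at that atom is C7-O4. How long is it at the saddle point of each member? C7-O4 at the transition state of the methyl member, 2.03 Å, is shorter than that bond at the transition state of the 4-cyanophenyl member, 2.07 Å. The next bond to ask about is N2-C5, at the carbon of formaldehyde. How long is that one? N2-C5 at the transition state of the methyl member, 1.89 Å, is longer than that bond at the transition state of the 4-cyanophenyl member, 1.82 Å.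

By bond order is meant the Wiberg bond order in the IAO basis, at B3LYP-D3(BJ)/def2-SVP. How far have the two new bonds come on that measure? The mean share of their change in bond order that the two forming bonds have made at the transition state of the methyl member, 41%, and that at the transition state of the 4-cyanophenyl member, 43%, are about the same. Along the path, the transition state is central in both members. How evenly do the two bonds change? The synchronicity at the transition state of the methyl member, 0.79, is larger than that at the transition state of the 4-cyanophenyl member, 0.70.

For the end of the step, the reaction energy in electronic energy between the separate, relaxed molecules of the two sides at ωB97M-V/def2-TZVP//B3LYP-D3(BJ)/def2-SVP in the gas phase for the methyl member, -30.9 kcal/mol, and that for the 4-cyanophenyl member, -30.9 kcal/mol, are about the same. A second pair of barriers comes from the method of the geometries: the barrier in electronic energy above the separated molecules at B3LYP-D3(BJ)/def2-SVP in the gas phase for the 4-cyanophenyl member, 4.1 kcal/mol, is higher than that for the methyl member, 0.6 kcal/mol.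

Which N2-C5 distance goes with the lower barrier in this pair?

In this pair the lower barrier in electronic energy above the separated molecules at ωB97M-V/def2-TZVP//B3LYP-D3(BJ)/def2-SVP in the gas phase goes with the longer N2-C5 distance at the transition state.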